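Exam question: trace the step `C[C@@H:9]([CH:6]=[CH2:5])[CH2:2][C:8](c1ccccc1)=[CH2:3]>>C/[CH:9]=[CH:6]/[CH2:5][CH2:3][C:8](c1ccccc1)=[CH2:2]` from the reactant end of its path to the product end, and state where its transition state lies and how high its barrier is.

Answer. Begin with the groups on the reacting atoms as drawn in the reactant. C9 carries a methyl group and a hydrogen and is a stereocentre. It is bonded to C6, which is joined by a double bond to the methylene end C5, and to C2, a methylene carbon. C2 is bonded to C8, and C8 carries the phenyl group and a double bond to the other methylene end, C3. Read along the bonds, the atoms C5, C6, C9, C2, C8 and C3 make a chain of six carbons with a double bond at each end and the single bond C9-C2 in the middle.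

As drawn, from left to right, this step is a Cope rearrangement.

The product shows what must change. C5-C3 is the new bond, joining the two methylene ends. C9-C2 breaks, and the stereocentre at C9 is gone. C6-C9 rises to a double bond, drawn trans, with the methyl group still on C9. C2-C8 rises to a double bond, and C2 is now the methylene end beside C8, which bears the phenyl group. C5-C6 drops to a single bond, and so does C8-C3. No bond of the phenyl group changes.

The drawing leaves three things open. Where on the path does the transition state lie? How high is the barrier? Do C5-C3 and C9-C2 change in one stage, or one after the other?

For the numbers, two conventions apply. What follows is electronic energy at B3LYP-D3(BJ)/def2-SVP in the gas phase wherever nothing else is named, with each barrier counted from the minimum at the reactant end of the path. The charges are IAO charges and the bond orders are of Wiberg's kind, in the IAO basis.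

Start with the position of the saddle point. The transition state lies at 50% of the stretch of the path in which the bonds change, and judged by how far the bond changes have come, the transition state is central. In the calculation the reacting atoms at the transition state form a ring of six atoms, with the shape of a boat. Look at this ring in two places: the gap between C5 and C3, where the new bond is forming, and the gap between C9 and C2, where the old one is breaking. 50% into the stretch of the path in which the bonds change, the electronic energy at B3LYP-D3(BJ)/def2-SVP in the gas phase stands at 35.3 kcal/mol above the minimum at the reactant end of the path; C5-C3 is 2.20 Å long (bond order 0.41), C9-C2 is 2.17 Å long (0.42).

Now the height of that point. The calculation gives a barrier in electronic energy above the minimum at the reactant end of the path at B3LYP-D3(BJ)/def2-SVP in the gas phase that comes to 35.3 kcal/mol. Beside it stands a barrier in electronic energy above the minimum at the reactant end of the path at ωB97M-V/def2-TZVP//B3LYP-D3(BJ)/def2-SVP in the gas phase that comes to 42.3 kcal/mol.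

Next comes the question of sequence. Along the path the bonds change in one stage. For the two bonds in question, C5-C3 is half changed at 55% of the stretch of the path in which the bonds change, and C9-C2 is half changed at 46% of that stretch.

Look again at the same two gaps, now at a point beyond the transition state. 96% into the stretch of the path in which the bonds change, the electronic energy at B3LYP-D3(BJ)/def2-SVP in the gas phase stands at 14.9 kcal/mol above the minimum at the reactant end of the path; C5-C3 is 1.67 Å long (bond order 0.91), C9-C2 is 2.58 Å long (0.05). At 96% of that stretch the path is not yet at its end: the energy there lies 18.2 kcal/mol above the minimum at the product end of the path. The step has a reaction energy of -3.3 kcal/mol in electronic energy between the minima at the two ends of the path at B3LYP-D3(BJ)/def2-SVP in the gas phase.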